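I start from the structures as drawn: `FC(F)[C:4]([CH:1]=[C:3]=[O:9])=[O:6].CO[C:10]#[CH:8]>>CO[c:10]1[o:6][c:4](C(F)F)[cH:1][c:3](=[O:9])[cH:8]1`.

The forecaster thought of a ring closing here: the four atoms from O6 through C4 and C1 to C3 would meet C8 and C10.

As drawn, from left to right, this step is a [4+2] cycloaddition of an alpha-oxoketene with an alkyne to a 4H-pyran-4-one.

Partner A is `[O:9]=[C:3]=[CH:1][C:4](=[O:6])C(F)F`, which bears C1, C3, C4, O6 and O9, and partner B is `[CH:8]#[C:10]OC`, which bears C8 and C10.

Let me read the atoms one by one. C3 is the central carbon of the ketene, and O9 is double-bonded to it. C4 is the ketone carbon. It bears O6 and the difluoromethyl group. C1 bears one hydrogen and links C3 to C4. On the alkyne, C10 carries the methoxy group and C8 carries the hydrogen. Two bonds must form: O6-C10 and C3-C8. The product ring has six atoms. It runs through O6, C4, C1, C3, C8 and C10. In the drawn product, C4-C1 rises to a double bond. O6-C4 drops to a single bond, and so does C1-C3, while C10-C8 drops from a triple to a double bond.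

Now I follow the forecaster through the electronics. The forecaster reasoned that C3 was the most electrophilic atom of partner A. It reasoned that the difluoromethyl group would sharpen that electrophilicity. It thought that the methoxy group would push electron density onto C8. C8 should then be the nucleophilic end, and C10 should carry a partial positive charge. The forecaster concluded that C3 should pair with C8. That bond was expected to be the shorter contact of the two at the transition state. The forecaster expected O6-C10 to stay long, because that closure would rely on the weaker oxygen nucleophile. The forecaster judged partner A an activated, electron-poor partner and partner B an electron-rich one. Such a match should make for an easy climb from the complex of the two. The forecaster expected a strongly exothermic ring closure as well. It inferred an early transition state from those two things, with both forming bonds still long and the ring only beginning to take shape.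

Now the calculation, one question at a time. I begin with the orbitals of the separate molecules. Partner B offers the HOMO of partner B at -6.6 eV at B3LYP-D3(BJ)/def2-SVP, and partner A offers the LUMO of partner A at -2.1 eV at B3LYP-D3(BJ)/def2-SVP. The opposite pairing uses the HOMO of partner A at -7.7 eV at B3LYP-D3(BJ)/def2-SVP and the LUMO of partner B at 1.3 eV at B3LYP-D3(BJ)/def2-SVP. The gap from the HOMO of partner B to the LUMO of partner A at B3LYP-D3(BJ)/def2-SVP, 4.6 eV, is smaller than the gap from the HOMO of partner A to the LUMO of partner B at B3LYP-D3(BJ)/def2-SVP, 9.0 eV.

Next comes the saddle point. I take this one structure and stay with it. It has a single imaginary frequency of 245i cm-1. The path runs in one stage.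

What about the carbon-carbon contact? Here I read a C3-C8 distance of 2.14 Å at the transition state. The forecast of 2.05 Å for C3-C8 was 0.09 Å too short, which counts as a hit.

Now the contact at oxygen. The optimised structure has an O6-C10 distance of 2.68 Å. For this distance, the forecast of 2.70 Å for O6-C10 was 0.02 Å too long, which counts as a hit.

I want the finished ring for comparison. The product has a C3-C8 distance of 1.46 Å at the product end of the path and an O6-C10 distance of 1.35 Å.

Distances are one measure, and I need a second. Bond orders are Wiberg bond orders in the IAO basis and charges are IAO charges, at B3LYP-D3(BJ)/def2-SVP. How far have the forming bonds come? The transition state has a C3-C8 bond order of 0.29 at the transition state and an O6-C10 bond order of 0.02. C3-C8 has covered 26% of the way to its product bond order, and O6-C10 has covered 2% of the way to its product bond order. On average the two forming bonds stand at 14% of their change in bond order. Alongside this stands a synchronicity of 0.14 at the transition state. The blind forecast that the transition state would be early holds: the transition state is early.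

The bonds already present deserve a look too. In partner A I find a C4-C1 bond order of 1.21 at the transition state, a C1-C3 bond order of 1.45 and an O6-C4 bond order of 1.67. Then come an O9-C3 bond order of 1.98 in partner A and a C10-C8 bond order of 2.42 in partner B.

Now the motion across the saddle. C3-C8 makes up 97% of the stretching of the two forming bonds in the imaginary mode, and O6-C10 makes up 3% of the stretching of the two forming bonds in the imaginary mode. C3-C8 is further along than O6-C10 at the transition state. Along the path C3-C8 changes before O6-C10.

Only now do I need energies. What follows is enthalpy at PBE0-D3(BJ)/def2-TZVP on geometries from B3LYP-D3(BJ)/def2-SVP in the gas phase wherever nothing else is named, with each barrier counted from the complex of the two partners. The closed ring comes with a reaction energy in enthalpy between the minima at the two ends of the path at PBE0-D3(BJ)/def2-TZVP//B3LYP-D3(BJ)/def2-SVP in the gas phase that comes to -68.5 kcal/mol.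

A solvent continuum is the next question. Going from the gas phase to the SMD (solvation model based on density) continuum model of toluene at B3LYP-D3(BJ)/def2-SVP, in electronic energy, raises the barrier, counted from the separated molecules, by 1.4 kcal/mol. Going from the gas phase to the SMD (solvation model based on density) continuum model of acetonitrile at B3LYP-D3(BJ)/def2-SVP, in electronic energy, raises the barrier, counted from the separated molecules, by 2.7 kcal/mol.

The height of the climb from the complex remains. Keeping the structures of the saddle point and of the minima on both sides as B3LYP-D3(BJ)/def2-SVP gave them, the barrier in enthalpy above the complex of the two partners in the gas phase is 7.2 kcal/mol at B3LYP-D3(BJ)/def2-SVP, 11.3 kcal/mol at M06-2X/6-311+G(d,p), 9.6 kcal/mol at M06-2X/6-31G(d), 11.1 kcal/mol at ωB97X-D/def2-SVP and 7.7 kcal/mol at PBE0-D3(BJ)/def2-TZVP. The blind forecast of 12.0 kcal/mol for the barrier in enthalpy above the complex of the two partners at PBE0-D3(BJ)/def2-TZVP//B3LYP-D3(BJ)/def2-SVP in the gas phase was 4.3 kcal/mol too high.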